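Question: for the cleavage of `C/[C:8]([CH:2]=[O:5])=[C:1](\N)[OH:9]` into `CC#CN` and `O=CO`, how far does the barrier move when the level of theory is changed while the structures stay as they were optimised?

At the saddle point the reacting atoms C1, C8, C2 and O9 form a ring of four atoms, and every bond that is made or lost lies in it. The labelled reaction is `C/[C:8]([CH:2]=[O:5])=[C:1](\N)[OH:9]>>C[C:8]#[C:1]N.[O:5]=[CH:2][OH:9]`. In the reactant `C/[C:8]([CH:2]=[O:5])=[C:1](\N)[OH:9]`, C8 carries the formyl group through C2, and its neighbour C1 carries the hydroxyl oxygen O9 and the amino group. The hydroxyl group moves from one carbon to the other. C2-O9 forms. C8-C2 breaks. C1-O9 breaks. The formyl carbon C2 thus leaves with O5 and O9 as `[O:5]=[CH:2][OH:9]`. C1 and C8 stay joined, drawn with a double bond in the reactant and a triple bond in `C[C:8]#[C:1]N`.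

The saddle point and the minima on both sides of it were optimised at B3LYP-D3(BJ)/def2-SVP in the gas phase. Every other level enters as a single point on those structures. Before any energy, the convention: barriers are counted from the minimum at the reactant end of the path; unless something else is named they are given in electronic energy, in the gas phase, at B3LYP-D3(BJ)/def2-SVP.

Three things are open. What does the dispersion term do to the barrier? What does the step to the other named level do to it? How high is the barrier at each level?

The shifts come before the barriers. For the dispersion term, the calculation gives this answer: at B3LYP-D3(BJ)/def2-SVP, in electronic energy, the D3(BJ) dispersion term moves the barrier, counted from the minimum at the reactant end of the path, by 0.7 kcal/mol, which counts as about the same. For the change of level, the calculation finds that going from B3LYP-D3(BJ)/def2-SVP to M06-2X/def2-TZVP//B3LYP-D3(BJ)/def2-SVP, in electronic energy in the gas phase, lowers the barrier, counted from the minimum at the reactant end of the path, by 2.3 kcal/mol.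

Now the barriers, beginning with the level of the geometry. The calculation gives a barrier in electronic energy above the minimum at the reactant end of the path at B3LYP-D3(BJ)/def2-SVP in the gas phase that comes to 91.6 kcal/mol. With the dispersion term left out, it gives a barrier in electronic energy above the minimum at the reactant end of the path at B3LYP/def2-SVP//B3LYP-D3(BJ)/def2-SVP in the gas phase that comes to 90.9 kcal/mol. The third level yields a barrier in electronic energy above the minimum at the reactant end of the path at M06-2X/def2-TZVP//B3LYP-D3(BJ)/def2-SVP in the gas phase that comes to 89.3 kcal/mol.

The reaction energies are taken in the same order of levels. At the geometry's own level the calculation gives a 49.8 kcal/mol reaction energy in electronic energy between the minima at the two ends of the path at B3LYP-D3(BJ)/def2-SVP in the gas phase. Next comes a 48.0 kcal/mol reaction energy in electronic energy between the minima at the two ends of the path at B3LYP/def2-SVP//B3LYP-D3(BJ)/def2-SVP in the gas phase. The series closes with a 42.5 kcal/mol reaction energy in electronic energy between the minima at the two ends of the path at M06-2X/def2-TZVP//B3LYP-D3(BJ)/def2-SVP in the gas phase.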